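The starting material `N[c:5]1[cH:4][cH:1][nH][c:6]1N` is a five-membered ring holding one ring nitrogen that carries a hydrogen. C6 and C1 are the two carbons bonded to that nitrogen. C6 bears an amino group, and its other ring neighbour C5 bears a second amino group. C4 and C1 each carry only a hydrogen. With labels, the step is `N[c:5]1[cH:4][cH:1][nH][c:6]1N>>N[C:5]1=[CH:4][CH:1]2N[C:6]12N`.

In the product `N[C:5]1=[CH:4][CH:1]2N[C:6]12N` a new bond joins the two carbons that flank the ring nitrogen: C6-C1 forms. That bond divides the old ring in two. C1, the nitrogen and C6 make a three-membered ring, and C1, C4, C5 and C6 make a four-membered ring, with C6-C1 as the shared edge. As drawn, the product keeps one carbon-carbon double bond, placed at C5-C4, so the amino group on C5 stays on a doubly bonded carbon. The amino group on C6 now stands on a ring-fusion carbon with four single bonds, two of them to nitrogen.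

All structures along this path, the saddle point and the minimum on each side of it, were optimised at B3LYP-D3(BJ)/def2-SVP. What does it cost to pull C1 and C6 across the ring toward each other? What does the bicyclic product cost against the starting ring? And how does each answer depend on the level that is asked?

One convention is needed before any energy: energies are given in electronic energy at B3LYP-D3(BJ)/def2-SVP in the gas phase, unless something else is named, and a barrier is counted from the minimum at the reactant end of the path. For the climb to the saddle point, the calculation finds a barrier in electronic energy above the minimum at the reactant end of the path at B3LYP-D3(BJ)/def2-SVP in the gas phase that comes to 94.9 kcal/mol. The product side of the same path comes with a reaction energy of 73.0 kcal/mol in electronic energy between the minima at the two ends of the path at B3LYP-D3(BJ)/def2-SVP in the gas phase.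

Next come single points on these structures. The first of them yields a barrier in electronic energy above the minimum at the reactant end of the path at B3LYP/def2-SVP//B3LYP-D3(BJ)/def2-SVP in the gas phase that comes to 94.8 kcal/mol. Beside the starting value, set against B3LYP-D3(BJ)/def2-SVP, B3LYP/def2-SVP//B3LYP-D3(BJ)/def2-SVP moves the barrier, counted from the minimum at the reactant end of the path, by 0.1 kcal/mol, which counts as about the same, both in electronic energy in the gas phase. For the product, this level has a reaction energy of 72.4 kcal/mol in electronic energy between the minima at the two ends of the path at B3LYP/def2-SVP//B3LYP-D3(BJ)/def2-SVP in the gas phase.

The remaining single point returns a barrier in electronic energy above the minimum at the reactant end of the path at M06-2X/def2-TZVP//B3LYP-D3(BJ)/def2-SVP in the gas phase that comes to 94.5 kcal/mol. Here, set against B3LYP-D3(BJ)/def2-SVP, M06-2X/def2-TZVP//B3LYP-D3(BJ)/def2-SVP moves the barrier, counted from the minimum at the reactant end of the path, by 0.4 kcal/mol, which counts as about the same, both in electronic energy in the gas phase. The product end is computed with a reaction energy of 68.2 kcal/mol in electronic energy between the minima at the two ends of the path at M06-2X/def2-TZVP//B3LYP-D3(BJ)/def2-SVP in the gas phase.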